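In `F[C:4](=[CH2:5])[CH:6]=[O:1].C1[CH:3]=[CH:7]1>>F[C:4]1=[CH:6][O:1][C@H:7]2C[C@H:3]2[CH2:5]1`, fluorine sits on C4, and the aldehyde carbon C6 stands next to it. As drawn, from left to right, this step is a hetero-Diels-Alder reaction of a heterodiene with an alkene. The heterodiene `[CH2:5]=[C:4](F)[CH:6]=[O:1]` is an unsaturated aldehyde whose four-atom chain runs from the methylene end C5 through C4 and C6 to the carbonyl oxygen O1. The alkene `[CH:7]1=[CH:3]C1` is cyclopropene: C3 and C7 share the double bond, each carries one hydrogen, and a methylene group closes the three-membered ring. The product `F[C:4]1=[CH:6][O:1][C@H:7]2C[C@H:3]2[CH2:5]1` is a bicycle, in which a six-membered ring of C4, C6, O1, C7, C3 and C5 shares one edge with a three-membered ring. Two bonds form, C5-C3 and O1-C7. C5-C4, C6-O1 and C3-C7 each drop to a single bond, and C4-C6 rises to a double bond, which joins the fluorine-bearing carbon to the oxygen-bearing carbon. By reaction energy is meant the difference between the separate, relaxed molecules of the two sides; all energies are electronic energies in the gas phase; both levels are run on one set of geometries, from B3LYP-D3(BJ)/def2-SVP. From B3LYP/def2-SVP to B3LYP-D3(BJ)/def2-SVP this step's reaction energy goes from -50.3 kcal/mol to -55.6 kcal/mol: the reaction energy shifts by -5.3 kcal/mol. Over 174 counted steps of this class, the median shift is -6.8 kcal/mol and eight of ten fall between -8.8 kcal/mol and -5.6 kcal/mol; among those counted, this step lies over that span. With a further step of this class in hand, the estimate of the reaction energy at B3LYP-D3(BJ)/def2-SVP is the value at B3LYP/def2-SVP less 6.8 kcal/mol; 2.0 kcal/mol is the margin (how far that span reaches from its median); that margin is on the change of level alone. For this step the rule yields -50.3 kcal/mol less 6.8 kcal/mol, that is -57.1 kcal/mol; the value computed at B3LYP-D3(BJ)/def2-SVP is -55.6 kcal/mol; the two values lie 1.5 kcal/mol apart, inside the margin; since the margin is the span's longer side, a step beyond the end nearer the median can still lie inside it.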